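`CC[C:9]1=[CH:8][S:7][C:4](C)(C)[CH:6]=[CH:3]1>>CC/[C:9]([CH:8]=[S:7])=[CH:3]/[CH:6]=[C:4](C)C`

`C[C:4]1(C)[CH:6]=[CH:3][C:9](c2ccncc2)=[CH:8][S:7]1>>C[C:4](C)=[CH:6]/[CH:3]=[C:9](/c1ccncc1)[CH:8]=[S:7]`

One class holds both reactions shown: taken from left to right as drawn, either one is a six-electron ring opening of a 2H-thiopyran, in which the bond from sulfur to the saturated ring carbon breaks, to an open-chain thiocarbonyl compound with a cis middle double bond.

The ethyl member and the 4-pyridyl member start from the same six-membered ring of one sulfur and five carbons, with two methyl groups on the saturated ring carbon. On the left-hand side of each reaction, that saturated carbon is C4, bonded to the sulfur S7, and the ring holds two double bonds, C9-C8 and C6-C3. On the right-hand side the ring is open: a chain with a carbon-sulfur double bond at one end and the two methyl groups on C4 at the other. For both members the drawing changes in the same way. S7-C4 breaks. S7-C8 rises to a double bond, C4-C6 rises to a double bond, and C3-C9 rises to a double bond. C9-C8 drops to a single bond, and C6-C3 drops to a single bond. The one group that differs is the group on C9: an ethyl group in the ethyl member, a 4-pyridyl group in the 4-pyridyl member. It stands on C9 on both sides, so it sits directly on an atom whose bonds change, next to C8 and C3. From S7 it is reached through C8, and from C4 through C3 and C6.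

The structures of reactants and products were optimised once, at B3LYP-D3(BJ)/def2-SVP, and their harmonic frequencies come from that level too; which member has the lower, that is the more negative, reaction energy is said only for differences above 1.0 kcal/mol; right-hand side less left-hand side, taken between the reactant and the product, each at its lowest located minimum: that is either member's reaction energy; only the kind of energy changes; level and medium stay B3LYP-D3(BJ)/def2-SVP and the gas phase; the conditions behind a free energy are an ideal gas at 1 atm for each molecule, and 298.15 K.

In electronic energy the ethyl member shows a reaction energy of 10.5 kcal/mol, the 4-pyridyl member one of 13.8 kcal/mol; the difference comes to 3.3 kcal/mol, and the lower value belongs to the ethyl member.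

In free energy the reaction energy of the ethyl member is 7.7 kcal/mol and that of the 4-pyridyl member 10.7 kcal/mol, so that the ethyl member lies 3.0 kcal/mol lower.

On paper, the 4-pyridyl member's reaction forwards and the ethyl member's backwards add up to an exchange, whose energy is the 4-pyridyl member's reaction energy less the ethyl member's.

As the kind of energy changes, the ethyl member's reaction energy shifts by -2.8 kcal/mol, the 4-pyridyl member's by -3.1 kcal/mol: the difference goes from +3.3 kcal/mol to +3.0 kcal/mol, a change of 0.3 kcal/mol.

Within the class (222 counted pairs from 205 reactions), 0.3 kcal/mol is the median size of a difference's change, 2.8 kcal/mol that of a reaction energy's shift; in eight pairs out of ten the change is 0.6 kcal/mol or less; a lower member can be named in electronic energy in 181 pairs: in free energy the same member is lower in 171, the other in none, and the call is too close in 10; that count includes this pair.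

If a further pair from the class is to be judged, the difference in free energy can be put equal to the one in electronic energy, a rule that is off by 0.6 kcal/mol or less eight times out of ten; in 171 of the 181 ranked pairs the lower member stays the same; the 0.3 kcal/mol of a difference compares with 2.8 kcal/mol for a reaction energy on its own: at least double; whether the harmonic treatment is right in itself, these counts do not say.

In this pair the difference changes by 0.3 kcal/mol, within the rule's 0.6 kcal/mol; the ranking is the same both times: the ethyl member lies lower in electronic energy and in free energy.

How often such an estimate holds was counted on some computed cases of the class; for further cases it may hold less often.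

B3LYP-D3(BJ)/def2-SVP puts the electronic reaction energies too low: on the same geometries ωB97M-V/def2-TZVP gives +17.5 kcal/mol for the ethyl member and +19.9 kcal/mol for the 4-pyridyl member.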